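The groups on and next to the reacting atoms can be read straight off the drawing: `COC(=O)[C:2](/[CH:8]=[N:1]/c1ccoc1)=[N+:7]=[N-:4]>>COC(=O)[c:2]1[cH:8][n:1](-c2ccoc2)[n:4][n:7]1`. The step drawn here, read from left to right, is a ring closure of an alpha-diazoimine to a 1,2,3-triazole. In the open-chain reactant, C2 carries the diazo group, with N7 bonded to C2 and N4 as the terminal nitrogen, and it also carries a methyl ester. The third group on C2 is the imine carbon C8, which bears one hydrogen and is double-bonded to N1. N1 carries a furan ring, attached through the beta carbon of that ring. As drawn, N7 has the formal plus charge and N4 the formal minus charge. In this step the imine nitrogen N1 bonds to the terminal diazo nitrogen N4, so N1-N4 forms. N1-C8 and C2-N7 drop to single bonds, and C8-C2 rises to a double bond. The product holds a new five-membered ring with three adjacent nitrogens and no formal charges. N1 now bears the furan ring and has N4 as a new neighbour. Gas phase, electronic energies, barriers from the reactant at its lowest located minimum; the geometries come from B3LYP-D3(BJ)/def2-SVP. -2.7 kcal/mol: by so much this step's barrier moves from M06-2X/def2-TZVP, 12.9 kcal/mol, to ωB97M-V/def2-TZVP, 10.2 kcal/mol. That move has a median of -2.4 kcal/mol in its class (80 steps computed alike) and runs from -3.0 kcal/mol to -1.9 kcal/mol in eight of ten: this step lies inside that span. For a next step computed alike expect the barrier at ωB97M-V/def2-TZVP within 0.6 kcal/mol of its barrier at M06-2X/def2-TZVP plus the class's median: of the steps counted, eight of ten or more bear that out. This step's own barriers, 12.9 kcal/mol at M06-2X/def2-TZVP and 10.2 kcal/mol at ωB97M-V/def2-TZVP, differ by 2.7 kcal/mol; with the median added the sum reads 10.5 kcal/mol and misses by 0.3 kcal/mol: within the allowance. This step is itself among the 80 steps counted.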